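How high is the barrier when a manganese hydride hands its hydrogen to a ketone on a fused, nitrogen-rich ring system? Here is the step, drawn for you: `CCCc1c([C:4](CCC)=[O:7])nnc2ncnn12.[MnH:5]<-1<-2(<-[P:6](CC[NH:1]2CC[P:3]1(C(C)C)C(C)C)(C(C)C)C(C)C)(<-[C-]#[O+])<-[C-]#[O+]>>CCCc1c([C@@H:4](CCC)[O-:7])nnc2ncnn12.[Mn+:5]<-1<-2(<-[C-]#[O+])(<-[C-]#[O+])<-[P:3](CC[NH:1]1CC[P:6]2(C(C)C)C(C)C)(C(C)C)C(C)C`. In kind, the step is a hydride transfer from manganese to a carbonyl carbon, which gives an ion pair. As drawn, C4-H5 forms, and Mn5-H5 breaks. Energies and structures stem from OrbMol v2 (a neural network potential). At the start Mn5 bears two carbon monoxide ligands and an amine pincer with two diisopropylphosphino arms. Mn5 carries H5, and N1, the amine nitrogen of that pincer, carries H1. On the other partner, C4 is the ketone carbon: it carries O7, a propyl group and a six-membered ring fused to a five-membered ring, with several nitrogens spread over those rings and a second propyl group on the six-membered ring. The two drawn molecules lie together as one complex at the start. All three points were computed as singlets.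

The forecaster saw the structures, the type of step, the method and a remark on the start, but no number. The forecaster judged the metal electron-rich, with two phosphine arms and a neutral amine pushing density onto it and the carbonyl ligands withdrawing only moderately, which made H5 on Mn5 quite basic. It reasoned that the many nitrogens of the fused ring made C4 far more electrophilic than an ordinary ketone carbon and helped carry the negative charge growing on O7, while the propyl and isopropyl groups added only some crowding. It took H1 on N1 as the decisive feature, expecting it to hydrogen-bond to O7 from the start, pre-organise the ketone and support the developing alkoxide throughout. It reasoned that this help kept the barrier low even in the gas phase, although separating charge still cost energy. It expected the cationic, unsaturated metal fragment and the alkoxide to survive as a pair through Coulomb attraction and a strong hydrogen bond from H1 to O7, perhaps with contact between O7 and Mn5, which left the step moderately uphill. It then judged the saddle point somewhat late, the step being uphill, with Mn5-H5 well stretched and C4-H5 still long.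

Geometry comes first. No bond lengths are given for the start and the end, as too few were checked. At the transition state Mn5-H5 measures 1.75 Å, and C4-H5 is 1.64 Å at the transition state. For Mn5-H5 in the transition state the guess, 1.75 Å, equals what was computed, and for C4-H5 at the saddle the guess stood at 1.55 Å, 0.09 Å too short. The angle Mn5-H5-C4 measures 148° in the transition state. At the saddle point O7···H1 stands at 2.02 Å, and N1-H1 is 1.02 Å in the transition structure. O7-C4 is 1.25 Å at the saddle. At the saddle point Mn5-N1 comes to 2.15 Å. Mn5-P3 is 2.33 Å in the transition structure, and Mn5-P6 stands at 2.28 Å at the transition state. In the drawn end form, O7 bears the negative charge and Mn5 the positive one. H1 stays on N1, and at the end it holds O7 in an ion pair, and its own move was not followed. Though it is not drawn, at the end H5 is still held by Mn5 as well.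

Now to the energies. OrbMol v2 approximates ωB97M-V/def2-TZVPD; a small network trained at that level on similar steps corrected its electronic energies. The electronic energies hold no zero-point energy, and a hydrogen moves in this step. The zero is the starting minimum, in gas-phase electronic energy. The answer to the opening question is a climb of 10.3 kcal/mol to the saddle point. Only one starting conformer and arrangement of the partners was followed. For the barrier the guess came to 11.0 kcal/mol, 0.7 kcal/mol too high. Counted from the start, the final form is 4.5 kcal/mol higher. The guess of 5.0 kcal/mol for end minus start was 0.5 kcal/mol too high. From the second minimum, the pair faces a barrier of 5.8 kcal/mol for the way back.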